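In `C/C(C(F)F)=[C:5]1/[CH2:1][C:2](=O)[O:9]1>>CC(C(F)F)=[C:5]=[O:9].O=[C:2]=[CH2:1]` the bonds that have to be broken are C1-C5 and C2-O9, and no bond forms between atoms that are apart in the reactant. The step drawn here, read from left to right, is a [2+2] cycloreversion of a 4-alkylidene beta-lactone to two ketenes. The reactant `C/C(=[C:5]1/[CH2:1][C:2](=O)[O:9]1)C(F)F` holds a four-membered ring. Its members, taken in order around the ring, are C5, C1, C2 and O9, and O9 is bonded back to C5. C1 is a methylene carbon: it carries two hydrogens and no other group. C2 is the carbonyl carbon of the ring's ester group; it bears an exocyclic oxygen through a double bond and is joined to the ring oxygen O9. O9 has no substituent and carries just its two ring bonds, to C2 and to C5. C5 has no hydrogen and bears an exocyclic carbon-carbon double bond. The outer carbon of that double bond has no label and carries a methyl group and a difluoromethyl group. Both fluorines stand on the one carbon of the difluoromethyl group, which has a single hydrogen and lies two bonds from C5. All the carbon substituents of the ring are thus on the C5 side, and neither C1 nor C2 bears one.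

C1-C5 and C2-O9 are opposite sides of the ring, so the loss of these two bonds divides it into two fragments of two ring atoms each. One fragment holds C1 and C2, the other C5 and O9. C1-C2 rises to a double bond. O9-C5 also rises to a double bond. The fragment with C1 and C2 retains the exocyclic oxygen on C2 and leaves as `[CH2:1]=[C:2]=O`, with a methylene end at C1. The fragment with C5 and O9 leaves as `CC(=[C:5]=[O:9])C(F)F`: O9 is the terminal oxygen, C5 is the central carbon of the ketene, and its double bond to the outer carbon stays in place, with the methyl and difluoromethyl groups still on that carbon. Each product therefore receives one of the two oxygens of the reactant. One molecule gives two, and no species in the step bears a formal charge.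

A bond's progress is the share made of its change in Wiberg bond order from end to end of the path; the energies, electronic, in the gas phase, at B3LYP-D3(BJ)/def2-SVP, count from the minimum at the reactant end of the path. The step has a barrier of 44.9 kcal/mol and a reaction energy of +24.5 kcal/mol. The saddle point has C1-C5 at 1.63 Å (bond order 0.75) and C2-O9 at 2.38 Å (bond order 0.14). At the saddle point the two breaking bonds have come 55% of their way on the mean; its class, 53 steps computed alike, has a median of 57%, with eight of ten from 54% to 62%: this step lies at the lower edge of that span, within a point of its end. Up to a reaction energy of +24.5 kcal/mol, their median, these steps make up the less uphill half, with saddle points at a median of 60%; the other half at 56%: in this class the bonds have come further at the saddle points of the less uphill steps; this step is of the less uphill half. Three classes computed alike, in the order of their median reaction energies, each with that median and with the median of how far the bonds have come at its saddle points: 54 steps of the kind a 1,3-dipolar cycloaddition of a nitrile imine to a carbonyl group: -42.9 kcal/mol, 26%; 62 steps of the kind a 1,3-dipolar cycloaddition of a nitrone to an imine: -12.4 kcal/mol, 44%; this step's own class, 53 steps: +24.5 kcal/mol, 57%. Over the steps of this step's class the bond in C1-C5's place is the further along at the saddle point in 0 of every 100, the one in C2-O9's place in 98; in 2 the two are level or no call can be made; in this step C2-O9 is the further along. A next step of this step's class has 5 points to allow for around the class's median: eight of ten or more of its steps keep within that.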